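`Clc1ccc([C@@H:5]([CH:7]=[CH2:6])[S:9][C:1]#[N:8])cc1>>Clc1ccc(/[CH:5]=[CH:7]/[CH2:6][N:8]=[C:1]=[S:9])cc1`

`C1CCC([C@@H:5]([CH:7]=[CH2:6])[S:9][C:1]#[N:8])C1>>C1CCC(/[CH:5]=[CH:7]/[CH2:6][N:8]=[C:1]=[S:9])C1`

Each of the two reactions drawn here, read from left to right, is a [3,3]-sigmatropic rearrangement of an allylic cyanate or thiocyanate to an isocyanate or isothiocyanate.

What stays the same in both reactions is the reacting skeleton. Each starting material is an allylic thiocyanate: C5 carries one hydrogen, the vinyl group made of C7 and C6, and the sulfur S9, and S9 carries the cyano group made of C1 and N8. The bond changes are also the same in both. N8-C6 forms and S9-C5 breaks. C5-C7 rises to a double bond and C7-C6 drops to a single bond. On the other side of the ring, C1-S9 rises to a double bond, while N8-C1 goes from triple to double. The reacting atoms C5, C7, C6, N8, C1 and S9 form a ring of six atoms at the transition state.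

The one group that is changed sits on C5, an atom that loses a bond to sulfur. In the 4-chlorophenyl member it is a benzene ring with chlorine opposite the point of attachment; in the cyclopentyl member it is a saturated ring of five carbons. Each product is an allylic isothiocyanate: N8 is attached to the methylene carbon C6, and the alkene is drawn trans, with the changed group still on C5.

Two barriers that lie 1.0 kcal/mol or less apart count as too close to call; both levels are asked on one set of geometries, optimised at B3LYP-D3(BJ)/def2-SVP; electronic energy and the gas phase hold for every barrier here; the two barriers have one kind of zero: the reactant at its lowest located minimum. At B3LYP-D3(BJ)/def2-SVP one finds a barrier of 11.8 kcal/mol for the 4-chlorophenyl member and of 16.3 kcal/mol for the cyclopentyl member; the 4-chlorophenyl member's is the lower by 4.5 kcal/mol. At B3LYP-D3(BJ)/def2-TZVP the barrier is 12.7 kcal/mol for the 4-chlorophenyl member and 16.5 kcal/mol for the cyclopentyl member; between the two lies a gap of 3.8 kcal/mol, the 4-chlorophenyl member being the lower. With the change of level the 4-chlorophenyl member's barrier moves by +0.9 kcal/mol and the cyclopentyl member's by +0.2 kcal/mol: the gap (the cyclopentyl member's barrier less the 4-chlorophenyl member's) goes from +4.5 kcal/mol to +3.8 kcal/mol and so moves by 0.7 kcal/mol. For the 206 pairs counted in this class, which 148 reactions make up, barriers move by 2.0 kcal/mol in the median, gaps by 0.4 kcal/mol, each taken without its sign; in eight of ten pairs the gap moves by 0.7 kcal/mol at most; 141 of the pairs have a gap that is called at B3LYP-D3(BJ)/def2-SVP: at B3LYP-D3(BJ)/def2-TZVP the order is kept in 134 of these, turned round in none and too close to call in 7; this pair is among those counted. If a further pair of this class is in question, take the gap at B3LYP-D3(BJ)/def2-SVP as the estimate of the gap at B3LYP-D3(BJ)/def2-TZVP, usually to within 0.7 kcal/mol; against a gap's 0.4 kcal/mol, a barrier's own median move is 2.0 kcal/mol: twice as much or more; what is counted is how the change of level carries through a pair, not the error of either level. Here the gap moves by 0.7 kcal/mol and so lies within the 0.7 kcal/mol that eight of ten keep; the order of the two holds, with the 4-chlorophenyl member the lower at B3LYP-D3(BJ)/def2-SVP as at B3LYP-D3(BJ)/def2-TZVP.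

How often such an estimate holds was counted on some computed cases of the class; for further cases it may hold less often.

B3LYP-D3(BJ)/def2-TZVP puts the barriers too low: on the same geometries ωB97M-V/def2-TZVP gives 22.5 kcal/mol for the 4-chlorophenyl member and 24.8 kcal/mol for the cyclopentyl member.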